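A: In `FC(F)(F)/[C:1](=[CH:2]/[C:6](c1ccc(Br)cc1)=[O:5])[O:3][SiH3:4]>>FC(F)(F)[C:1](/[CH:2]=[C:6](/c1ccc(Br)cc1)[O:5][SiH3:4])=[O:3]`, the bond O5-Si4 has to form and the bond O3-Si4 has to break.

B: What else changes in the drawing?

A: C1 carries the trifluoromethyl group and C6 the bromophenyl group, with C2 between them. On the left, O3 on C1 holds the silyl group and O5 on C6 is the carbonyl oxygen. On the right, these two oxygens have swapped roles. So C1-O3 rises to a double bond and C2-C1 drops to a single bond, while C6-C2 rises to a double bond and O5-C6 drops to a single bond.

B: What class of step is that?

A: As drawn, from left to right, this step is a 1,5-shift of a silyl group between the two oxygens of a silyl enol ether of a 1,3-dicarbonyl compound.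

B: Where do the structures for the energies come from?

A: The saddle point and the minima on both sides were optimised at B3LYP-D3(BJ)/def2-SVP, and each other level is a single point on those geometries.

B: Then three questions are open. How high is the barrier at the level of the geometry? What do the other levels give for this saddle point? And what energy separates the two sides?

A: What follows is electronic energy at B3LYP-D3(BJ)/def2-SVP in the gas phase wherever nothing else is named, with each barrier counted from the reactant at its lowest located minimum. The calculation gives the step a barrier of 6.2 kcal/mol in electronic energy above the reactant at its lowest located minimum at B3LYP-D3(BJ)/def2-SVP in the gas phase.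

B: What about the same functional with another basis set?

A: On those geometries the step has a barrier of 5.4 kcal/mol in electronic energy above the reactant at its lowest located minimum at B3LYP-D3(BJ)/6-31G(d)//B3LYP-D3(BJ)/def2-SVP in the gas phase.

B: And another functional with the original basis set?

A: The step there shows a barrier of 4.9 kcal/mol in electronic energy above the reactant at its lowest located minimum at PBE0-D3(BJ)/def2-SVP//B3LYP-D3(BJ)/def2-SVP in the gas phase.

B: And the last level, which changes both functional and basis set?

A: Computed there, the step has a barrier of 7.6 kcal/mol in electronic energy above the reactant at its lowest located minimum at M06-2X/def2-TZVP//B3LYP-D3(BJ)/def2-SVP in the gas phase.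

B: Now the two sides of the drawing. What lies between them, level by level?

A: We start from a reaction energy of 0.8 kcal/mol in electronic energy between the separate, relaxed molecules of the two sides at B3LYP-D3(BJ)/def2-SVP in the gas phase. The next entry is a reaction energy of 0.6 kcal/mol in electronic energy between the separate, relaxed molecules of the two sides at B3LYP-D3(BJ)/6-31G(d)//B3LYP-D3(BJ)/def2-SVP in the gas phase. Then comes a reaction energy of 0.9 kcal/mol in electronic energy between the separate, relaxed molecules of the two sides at PBE0-D3(BJ)/def2-SVP//B3LYP-D3(BJ)/def2-SVP in the gas phase. The calculation closes the series with a reaction energy of 0.6 kcal/mol in electronic energy between the separate, relaxed molecules of the two sides at M06-2X/def2-TZVP//B3LYP-D3(BJ)/def2-SVP in the gas phase.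

B: Back to the saddle point. Taking the levels in the same order, what is the shift against the level of the geometry?

A: In electronic energy in the gas phase, the change from B3LYP-D3(BJ)/def2-SVP to B3LYP-D3(BJ)/6-31G(d)//B3LYP-D3(BJ)/def2-SVP moves the barrier, counted from the reactant at its lowest located minimum, by 0.8 kcal/mol, which counts as about the same.

B: And for the second of the three?

A: In electronic energy in the gas phase, the change from B3LYP-D3(BJ)/def2-SVP to PBE0-D3(BJ)/def2-SVP//B3LYP-D3(BJ)/def2-SVP lowers the barrier, counted from the reactant at its lowest located minimum, by 1.3 kcal/mol.

B: And for the third?

A: In electronic energy in the gas phase, the change from B3LYP-D3(BJ)/def2-SVP to M06-2X/def2-TZVP//B3LYP-D3(BJ)/def2-SVP raises the barrier, counted from the reactant at its lowest located minimum, by 1.4 kcal/mol.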